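Which bonds does the step `C[C:8](=[O:2])[C:9](c1ccccn1)=[C:5]=[O:6].C[C:1](C(F)(F)F)=[O:4]>>C[C:8]1=[C:9](c2ccccn2)[C:5](=[O:6])[O:4][C@:1](C)(C(F)(F)F)[O:2]1` make and break, and where does this step stand in its class?

O2-C1 and C5-O4 have to be made, and no bond is lost outright. The step drawn here, read from left to right, is a [4+2] cycloaddition of an alpha-oxoketene with a carbonyl compound to a 1,3-dioxin-4-one.

The left side holds two molecules. The first, `C[C:8](=[O:2])[C:9](=[C:5]=[O:6])c1ccccn1`, is a ketene: C5 carries O6 by a double bond and is joined to C9 by a second double bond. C9 also carries a pyridine ring, attached through the ring carbon next to the ring nitrogen, and C8, the carbonyl carbon of an acetyl group, whose oxygen is O2. The second, `C[C:1](=[O:4])C(F)(F)F`, is a ketone: its carbonyl carbon C1 bears a methyl group and a trifluoromethyl group, and its carbonyl oxygen is O4.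

The right side is one molecule, `C[C:8]1=[C:9](c2ccccn2)[C:5](=[O:6])[O:4][C@:1](C)(C(F)(F)F)[O:2]1`, with a six-membered ring of four carbons and two oxygens beside the pyridine ring. O2 links C8 to C1, and O4 links C1 to C5. O2-C8 drops to a single bond, C1-O4 drops to a single bond and C9-C5 drops to a single bond, while C8-C9 rises to a double bond. C1 carries both ring oxygens, the methyl group and the trifluoromethyl group, and it is drawn as a stereocentre of one configuration. C8 bears a methyl group beside O2, C9 bears the pyridine ring, and C5 is a ring carbonyl carbon with O6 outside the ring.

The energies are electronic, in the gas phase; the geometries come from B3LYP-D3(BJ)/def2-SVP and stay the same at both levels; reaction energies are differences between the separate, relaxed molecules of the two sides. For this step the calculation gives a reaction energy of -30.8 kcal/mol at B3LYP-D3(BJ)/def2-SVP and of -21.2 kcal/mol at B3LYP-D3(BJ)/def2-TZVP; the shift is +9.6 kcal/mol. Over 473 counted steps of this class, shifts run from +6.4 kcal/mol to +9.2 kcal/mol in eight cases of ten, with a median of +7.6 kcal/mol; among those counted, this step lies over that span. For a further step of this class, the reaction energy at B3LYP-D3(BJ)/def2-TZVP is estimated as the one at B3LYP-D3(BJ)/def2-SVP plus 7.6 kcal/mol, allowing 1.6 kcal/mol, as far as that span reaches from the median; the margin tells how well the one level can stand in for the other in this class, not how accurate either is. This step by the rule: -30.8 kcal/mol plus 7.6 kcal/mol comes to -23.2 kcal/mol, where B3LYP-D3(BJ)/def2-TZVP gives -21.2 kcal/mol; 2.0 kcal/mol apart, outside the margin. With the geometries unchanged, a better level, ωB97M-V/def2-TZVP, gives this step a reaction energy of -28.7 kcal/mol.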